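`C1CC1[N+:8](=[CH2:6])[O-:5].COC(=O)[C:3]#[N:9]`

The ring in which the bonds change has five atoms, O5, N8 and C6 from one molecule and C3 and N9 from the other, and the reaction as drawn is `C1CC1[N+:8](=[CH2:6])[O-:5].COC(=O)[C:3]#[N:9]>>COC(=O)[C:3]1=[N:9][CH2:6][N:8](C2CC2)[O:5]1`.

As drawn, from left to right, this step is a 1,3-dipolar cycloaddition of a nitrone to a nitrile.

Partner A is `[CH2:6]=[N+:8]([O-:5])C1CC1`, which bears O5, C6 and N8, and partner B is `COC(=O)[C:3]#[N:9]`, which bears C3 and N9. In partner A, N8 carries the formal positive charge, O5 the formal negative charge, and C6 is a methylene end. A cyclopropyl ring stands on N8. In partner B, the methyl ester group stands on C3, and N9 is the open end of the cyano group.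

Which bonds have to change? Reading the two sides of the drawing, two bonds form, C6-N9 and O5-C3. C6-N8 drops to a single bond. N9-C3 is drawn triple on the left and double on the right.

How long are the new bonds at the saddle point? The optimised structure has 1.95 Å for C6-N9 and 1.90 Å for O5-C3 at the transition state.

How far has each bond come there? Bond orders are Wiberg bond orders in the IAO basis and charges are IAO charges, at B3LYP-D3(BJ)/def2-SVP. In this structure, the bond order of C6-N9 at the transition state, 0.46, and that of O5-C3, 0.42, are about the same. The two forming bonds have made 41% of their change in bond order on average at the transition state. The other three ring bonds show a bond order of 1.36 for C6-N8, a bond order of 2.39 for N9-C3 and a bond order of 1.14 for N8-O5. This is a central transition state, with a synchronicity of 0.93 at the transition state, and along the path the bonds change in one stage.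

What moves in the mode that crosses the saddle point? The calculation finds a single imaginary frequency of 459i cm-1. C6-N9 makes up 61% of the stretching of the two forming bonds in the imaginary mode, and O5-C3 makes up 39% of the stretching of the two forming bonds in the imaginary mode.

Which partner gives electrons? At the saddle point, partner A has given up 0.11 e of charge at the transition state, and partner B has taken up 0.11 e of charge at the transition state. The frontier orbitals of the separate partners point the same way: the gap from the HOMO of partner A to the LUMO of partner B at B3LYP-D3(BJ)/def2-SVP, 4.0 eV, is smaller than the gap from the HOMO of partner B to the LUMO of partner A at B3LYP-D3(BJ)/def2-SVP, 8.1 eV.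

How high is the climb? What follows is free energy (low modes after Grimme, 1 atm) at ωB97M-V/def2-TZVP on geometries from B3LYP-D3(BJ)/def2-SVP in the gas phase wherever nothing else is named, with each barrier counted from the complex of the two partners. For this step the calculation has a barrier of 20.3 kcal/mol in free energy (low modes after Grimme, 1 atm) above the complex of the two partners at ωB97M-V/def2-TZVP//B3LYP-D3(BJ)/def2-SVP in the gas phase.

What does it cost to bend each partner into its shape at the saddle point? The electronic distortion energy of partner B at B3LYP-D3(BJ)/def2-SVP in the gas phase, 7.8 kcal/mol, is smaller than that of partner A, 21.1 kcal/mol. The contact of the two bent molecules comes to an electronic interaction energy of -22.9 kcal/mol between the two distorted partners at the transition state at B3LYP-D3(BJ)/def2-SVP in the gas phase.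

Where does the step end? The closed ring stands at the end of the path, with a reaction energy of -14.8 kcal/mol in free energy (low modes after Grimme, 1 atm) between the minima at the two ends of the path at ωB97M-V/def2-TZVP//B3LYP-D3(BJ)/def2-SVP in the gas phase.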